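What could the forecaster see? It saw the structures, the bonds that change, the level, the medium and the question asked. It saw no number from the calculation. I start where it started, with the drawing.

The step as drawn is `COC/[CH:2]=[CH:5]/[CH2:3][B:1](OC)OC>>COC[C@H:2]([CH:5]=[CH2:3])[B:1](OC)OC`.

As drawn, from left to right, this step is a 1,3-borotropic shift of an allylboron compound.

I read the left side. B1 carries two methoxy groups and sits on the methylene end C3. A double bond joins C2 and C5. C2 bears the methoxymethyl group. Now the right side. B1 sits on C2, which keeps its methoxymethyl group. The double bond joins C5 and C3 at the end of the chain. There is one molecule on each side. So B1-C2 forms and B1-C3 breaks. C3-C5 rises to a double bond. C5-C2 drops to a single bond. That much is certain from the drawing.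

Next I retell the forecaster's reasoning. The forecaster pictured B1 bridging C2 and C3 at the transition state. It reasoned that the empty p orbital on boron would interact with the allyl pi system. The forecaster argued that the two methoxy groups would donate lone-pair density into that orbital. That should blunt the Lewis acidity of boron, and it should weaken the stabilising interaction at the transition state. The forecaster concluded that this step would be much harder than for a simple borane. It thought the methoxymethyl group on C2 would neither help nor hinder much. The forecaster reasoned that the symmetric bridging would keep the two boron-carbon distances nearly equal. It expected B1-C2 to be very slightly longer than B1-C3. It judged the transition state central.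

Now the calculation, one item at a time. I go to the saddle point. The calculation locates it with a single imaginary frequency of 484i cm-1. What moves in that mode? Of the stretching of the two forming and breaking bonds in the imaginary mode, B1-C2 makes up 41%; of the stretching of the two forming and breaking bonds in the imaginary mode, B1-C3 makes up 59%.

I take the forming bond next. The optimised structure has a B1-C2 distance of 1.86 Å at the transition state. The forecast of 1.93 Å for B1-C2 was 0.07 Å too long, which counts as a hit.

Now the breaking bond. It starts at a B1-C3 distance of 1.59 Å at the reactant end of the path. Next comes a B1-C3 distance of 1.90 Å at the transition state. The forecast of 1.90 Å for B1-C3 was exactly right, which counts as a hit. Side by side, B1-C3 at the transition state, 1.90 Å, is longer than B1-C2, 1.86 Å.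

I turn to the bonding. By bond order is meant the Wiberg bond order in the IAO basis, by charge the IAO charge, at B3LYP-D3(BJ)/def2-SVP. The two boron-carbon bonds show B1-C2 with a bond order of 0.50 at the transition state and B1-C3 with a bond order of 0.51. Along the carbon chain I find C3-C5 with a bond order of 1.29 and C5-C2 with a bond order of 1.27.

How far has each boron-carbon bond travelled? B1-C2 stands at 54% of its change in bond order, and B1-C3 stands at 47% of its change in bond order. The two forming and breaking bonds have made 50% of their change in bond order on average, with a synchronicity of 0.93 at the transition state. As for the look of the saddle point, the blind forecast that the transition state would be central holds: the transition state is central.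

What of the path as a whole? The path has a single stage.

One question remains: how high? What follows is electronic energy at ωB97M-V/def2-TZVP on geometries from B3LYP-D3(BJ)/def2-SVP in the gas phase wherever nothing else is named, with each barrier counted from the reactant at its lowest located minimum. For this step the calculation gives a 41.0 kcal/mol barrier in electronic energy above the reactant at its lowest located minimum at ωB97M-V/def2-TZVP//B3LYP-D3(BJ)/def2-SVP in the gas phase. The blind forecast of 38.0 kcal/mol for the barrier in electronic energy above the reactant at its lowest located minimum at ωB97M-V/def2-TZVP//B3LYP-D3(BJ)/def2-SVP in the gas phase was 3.0 kcal/mol too low.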